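Start at the reactant end, every bond still as drawn: `COC(=O)[C:3]#[N+:7][N-:2]C.FC[C:6]#[CH:9]>>COC(=O)[c:3]1[n:7][n:2](C)[cH:9][c:6]1CF`. As drawn, from left to right, this step is a 1,3-dipolar cycloaddition of a nitrile imine to an alkyne.

Read the left side atom by atom. In `COC(=O)[C:3]#[N+:7][N-:2]C` the ester group sits on C3, and C3 has a triple bond to N7. N7 carries the formal plus charge and is joined to N2, which carries the formal minus charge and a methyl group. So the chain to keep in mind runs C3, N7, N2, with C3 and N2 as its two ends. In `FC[C:6]#[CH:9]` the triple bond lies between C6 and C9: C6 bears the fluoromethyl group, and C9 is the terminal carbon with its hydrogen.

Now read across the arrow. Two bonds form, C3-C6 and N2-C9, and neither exists on the left. The drawing fixes which way round the partners join: C3 bonds to the carbon bearing the fluoromethyl group, and N2 bonds to the terminal carbon. A five-membered ring closes from C3, N7, N2, C9 and C6, so the chain supplies three ring atoms and the alkyne supplies two. In `COC(=O)[c:3]1[n:7][n:2](C)[cH:9][c:6]1CF` the ester group is still on C3, the methyl group is still on N2, and the fluoromethyl group is still on C6. C3-N7, N7-N2 and C6-C9 are all ring bonds on the right.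

Conventions, for later me: unless something else is named, an energy here is an electronic energy at B3LYP-D3(BJ)/def2-SVP in the gas phase and a barrier is counted from the complex of the two partners. Also, the bond orders are of Wiberg's kind, in the IAO basis.

Where on the way does the transition state lie? The transition state lies at 23% of the stretch of the path in which the bonds change.

The atoms to look at there are the pairs that have to bond, C3 with C6 and N2 with C9. 23% into the stretch of the path in which the bonds change, the electronic energy at B3LYP-D3(BJ)/def2-SVP in the gas phase stands at 9.2 kcal/mol above the complex of the two partners; C3-C6 is 2.38 Å long (bond order 0.20), N2-C9 is 2.40 Å long (0.19).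

How high is the climb to that point? The calculation gives a 9.2 kcal/mol barrier at B3LYP-D3(BJ)/def2-SVP in the gas phase, in electronic energy, above the complex of the two partners. Beside it stands a 10.9 kcal/mol barrier at ωB97M-V/def2-TZVP//B3LYP-D3(BJ)/def2-SVP in the gas phase, in electronic energy, above the complex of the two partners.

How far have the two forming bonds come at the transition state? At the transition state the two forming bonds stand, on average, at 15% of their change in bond order; under 40% counts as early and over 60% as late, so it is early; the per cent of the stretch measures something else, the place on the way. Along the path the bonds change in one stage.

Then C3-C6 and N2-C9 once more, now at the far side of the climb. 97% into the stretch of the path in which the bonds change, the electronic energy at B3LYP-D3(BJ)/def2-SVP in the gas phase stands at 80.1 kcal/mol below the complex of the two partners; C3-C6 is 1.50 Å long (bond order 1.19), N2-C9 is 1.46 Å long (1.16).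

At 97% of that stretch the path is not yet at its end: the energy there lies 30.6 kcal/mol above the minimum at the product end of the path. For the step as a whole there is a -110.7 kcal/mol reaction energy at B3LYP-D3(BJ)/def2-SVP in the gas phase, in electronic energy, between the minima at the two ends of the path.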